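In the reaction `C1CC[CH:1]=[N+:5]([O-:4])C1.CC[C:6]#[C:7]C>>CC[C:6]1=[C:7](C)[O:4][N:5]2CCCC[C@@H:1]21`, a hydrogen and a ring methylene group sit on C1, while N5 carries O4 and a second ring methylene group; on the other partner, C6 bears an ethyl group and C7 a methyl group. As drawn, from left to right, this step is a 1,3-dipolar cycloaddition of a nitrone to an alkyne. The nitrone `[O-:4][N+:5]1=[CH:1]CCCC1` is a six-membered ring of N5, C1 and four methylene carbons, with a double bond between C1 and N5, a formal positive charge on N5 and a formal negative charge on O4. The alkyne `C[C:7]#[C:6]CC` has its triple bond between C6 and C7. The product `CC[C:6]1=[C:7](C)[O:4][N:5]2CCCC[C@H:1]12` is a bicycle with no formal charges, in which a new five-membered ring of C1, C6, C7, O4 and N5 shares the C1-N5 bond with the six-membered ring. Two bonds form: C1-C6 and O4-C7. C1-N5 drops to a single bond, and C6-C7, a triple bond in the alkyne, is a double bond in the product. C1 is a stereocentre in the product, drawn with one defined configuration and bonded to N5, C6, a ring methylene group and its hydrogen. On the new double bond, C7 carries O4 and the methyl group, and C6 carries C1 and the ethyl group. Electronic energies in the gas phase are used throughout; by reaction energy is meant the difference between the separate, relaxed molecules of the two sides; one set of geometries, optimised at B3LYP-D3(BJ)/def2-SVP, serves both levels. The reaction energy of this step is -45.6 kcal/mol at B3LYP-D3(BJ)/def2-SVP, -37.8 kcal/mol at B3LYP-D3(BJ)/def2-TZVP, a shift of +7.8 kcal/mol. For this class (416 counted steps), the median shift is +7.6 kcal/mol, with eight of ten between +6.4 kcal/mol and +8.9 kcal/mol; among those counted, this step lies inside that span. As to a further step of the class, the reaction energy at B3LYP-D3(BJ)/def2-TZVP is estimated as the one at B3LYP-D3(BJ)/def2-SVP plus 7.6 kcal/mol, give or take 1.3 kcal/mol, as far as that span reaches from the median; what the margin covers is the shift's spread among the counted steps, not the error of either level. This step by the rule: -45.6 kcal/mol plus 7.6 kcal/mol comes to -38.0 kcal/mol, against -37.8 kcal/mol at B3LYP-D3(BJ)/def2-TZVP, 0.2 kcal/mol away, inside the margin.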